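`[CH:7]#[CH:4].c1cncc([S:1][OH:9])c1>>c1cncc([S@:1]([CH:4]=[CH2:7])=[O:9])c1`

`[CH:7]#[CH:4].c1coc([S:1][OH:9])c1>>c1coc([S@@:1]([CH:4]=[CH2:7])=[O:9])c1`

Each of the two reactions drawn here, read from left to right, is a syn addition of a sulfenic acid to an alkyne over five centres, giving the vinyl sulfoxide.

The one change between the 3-pyridyl member and the 2-furyl member is the group on S1. In the 3-pyridyl member that group is a six-membered ring with one nitrogen, joined to S1 through a ring carbon with one carbon between it and the ring nitrogen. In the 2-furyl member it is a five-membered ring with one oxygen, joined to S1 through the ring carbon next to that ring oxygen. In both members the group stands directly on S1, an atom that gains a bond. Each sulfenic acid has S1 bonded to O9, and O9 carries the hydrogen H9. The partner in both is acetylene, with C4 and C7 joined by a triple bond. Two bonds form: C4-S1 and C7-H9. One breaks: O9-H9. C7-C4 is drawn as a double bond in the product. Each product is a vinyl sulfoxide: S1 carries the ring, O9, now drawn with a double bond, and the vinyl group through C4, whose other end, C7, holds H9.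

For either member a barrier is the height above the separated molecules; the numbers compared are electronic energies at B3LYP-D3(BJ)/def2-SVP; a gap is called only where it is larger than 1.0 kcal/mol; no structure is optimised anew in the solvent model: the geometries are the gas-phase ones.

The 3-pyridyl member's barrier stands at 8.1 kcal/mol and the 2-furyl member's at 12.0 kcal/mol in the gas phase: the two lie 3.9 kcal/mol apart, and the 3-pyridyl member has the lower barrier.

In a conductor-like polarizable continuum model of acetonitrile the calculation gives 11.7 kcal/mol for the 3-pyridyl member and 16.0 kcal/mol for the 2-furyl member: the 3-pyridyl member has the lower barrier, by 4.3 kcal/mol.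

The barriers move by +3.6 kcal/mol for the 3-pyridyl member and by +4.0 kcal/mol for the 2-furyl member between the gas phase and the conductor-like model of acetonitrile; taken as the 2-furyl member's barrier less the 3-pyridyl member's, the gap is +3.9 kcal/mol in the gas phase and +4.3 kcal/mol in the conductor-like model of acetonitrile, a move of 0.4 kcal/mol.

Taking the counted pairs of the class together, 274 pairs of 197 reactions, by size, the median move is 3.0 kcal/mol for a barrier and 0.3 kcal/mol for a gap, and eight gaps of ten move by 0.8 kcal/mol or less; 119 of the pairs have a gap that is called in the gas phase: in the conductor-like model of acetonitrile the order is kept in 99 of these, turned round in none and too close to call in 20; the class's count takes in this pair too.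

Where a further pair of the class comes in, the gap in the gas phase stands for the gap in the conductor-like model of acetonitrile, give or take 0.8 kcal/mol in eight cases of ten; against a gap's 0.3 kcal/mol, a barrier's own median move is 3.0 kcal/mol: twice as much or more; how true the continuum model is lies outside these numbers.

With 0.4 kcal/mol, the move of this pair's gap lies within the allowance of 0.8 kcal/mol; and the order stands: the lower barrier is the 3-pyridyl member's in the gas phase and in the conductor-like model of acetonitrile.

How often such an estimate holds was counted on some computed cases of the class; for further cases it may hold less often.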